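Notes to self: one change, two ring closures. Start with what is drawn. Pentafluorophenyl member: `C[C:5](=[CH2:6])[C:9](c1c(F)c(F)c(F)c(F)c1F)=[N+:7]=[N-:8]>>C[C:5]1=[C:9](c2c(F)c(F)c(F)c(F)c2F)[N:7]=[N:8][CH2:6]1`. Methyl member: `C[C:5](=[CH2:6])[C:9](C)=[N+:7]=[N-:8]>>C[C:5]1=[C:9](C)[N:7]=[N:8][CH2:6]1`. Both molecules are the same chain of C6, C5, C9, N7 and N8. C6 is a methylene end, double-bonded to C5. C5 carries a methyl group. C9 carries the group that varies and is double-bonded to N7. N8 is the end nitrogen of the diazo unit.

The one bond that forms is C6-N8. The product ring has five atoms: C5, C9, N7, N8 and C6. As drawn, C6-C5 and C9-N7 each drop to a single bond and C5-C9 rises to a double bond.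

So the varied group sits on neither end of the new bond. It stands on C9, an end of C5-C9. C9 is bonded to N7, and N7 is bonded to N8, the nitrogen that takes the new bond.

Questions for this pair: what does the group on C9 do to the barrier? How long is C6-N8 at each transition state? Where does each step end?

Convention for all that comes: the setting, unless another is named: electronic energy, ωB97M-V/def2-TZVP//B3LYP-D3(BJ)/def2-SVP, the gas phase; a barrier is measured from the reactant at its lowest located minimum. Put the fluorinated ring on C9 in place of the methyl group, and from the methyl member to the pentafluorophenyl member the barrier in electronic energy above the reactant at its lowest located minimum at ωB97M-V/def2-TZVP//B3LYP-D3(BJ)/def2-SVP in the gas phase goes down by 1.9 kcal/mol, from 26.0 kcal/mol to 24.1 kcal/mol.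

Now the two transition states. Start with the one bond that forms, C6-N8, the bond both members have to make. How long is it at each saddle point? C6-N8 at the transition state of the methyl member, 2.22 Å, and that bond at the transition state of the pentafluorophenyl member, 2.20 Å, are about the same.

How far has the step come at that point? Bond orders are Wiberg bond orders in the IAO basis, at B3LYP-D3(BJ)/def2-SVP. The transition state is early in both members.

Then where the step ends, at the closed ring: the reaction energy in electronic energy between the reactant and the product, each at its lowest located minimum at ωB97M-V/def2-TZVP//B3LYP-D3(BJ)/def2-SVP in the gas phase for the methyl member, -16.3 kcal/mol, and that for the pentafluorophenyl member, -16.5 kcal/mol, are about the same.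

One more look at the two barriers, this time from the calculation that made the geometries: the barrier in electronic energy above the reactant at its lowest located minimum at B3LYP-D3(BJ)/def2-SVP in the gas phase for the methyl member, 25.7 kcal/mol, is higher than that for the pentafluorophenyl member, 23.0 kcal/mol.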